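Take this step and tell me which bonds have to be made and which broken: `Cl[C:4]1=[CH:8]C[CH:3]=[CH:5]1.C1CC[C:2](=[S:9])CC1>>Cl[C:4]1=[CH:5][C@H:3]2C[C@@H:8]1[S:9][C:2]21CCCCC1`. The step drawn here, read from left to right, is a hetero-Diels-Alder reaction of a diene with a thiocarbonyl compound. C3-C2 forms and C8-S9 forms, and no bond breaks outright. What becomes of the double bonds? C2-S9 drops to a single bond, C3-C5 drops to a single bond, and C4-C8 drops to a single bond, while C5-C4 rises to a double bond. Now, what are the molecules? The one partner is a chlorocyclopentadiene, a five-membered carbon ring with two double bonds, one methylene group and one chlorine. The other is cyclohexanethione, a six-membered carbon ring with a sulfur doubly bonded to one ring carbon. And what stands at the reacting atoms? C3 and C8 each carry one hydrogen and are linked through the methylene group, the chlorine is on C4, the neighbour of C8, and C2 is a member of the cyclohexane ring. On the right you have one tricyclic molecule. Its new ring runs C3, C5, C4, C8, S9, C2, the methylene group bridges C3 and C8, and C2 is a spiro centre shared with the cyclohexane ring. The geometries come from B3LYP-D3(BJ)/def2-SVP and stay the same at both levels; the energies are electronic, in the gas phase; each reaction energy is taken between the separate, relaxed molecules of the two sides. For this step the calculation gives a reaction energy of -28.1 kcal/mol at B3LYP-D3(BJ)/def2-SVP and of -30.0 kcal/mol at ωB97M-V/def2-TZVP: a shift of -1.9 kcal/mol. Among the 160 steps counted for this class, the shift has its median at -3.8 kcal/mol; -5.9 kcal/mol to -1.6 kcal/mol holds eight of ten; among those counted, this step lies inside that span. With a further step of this class in hand, the estimate of the reaction energy at ωB97M-V/def2-TZVP is the value at B3LYP-D3(BJ)/def2-SVP less 3.8 kcal/mol, usually to within 2.2 kcal/mol (how far that span reaches from its median); that margin is on the change of level alone; in this class the margin exceeds half of the median shift (2.2 kcal/mol against 3.8 kcal/mol): eight of ten counted steps shift the same way, by anything from -5.9 kcal/mol to -1.6 kcal/mol, so the rule gives the direction rather than the size. Worked on this step, -28.1 kcal/mol less 3.8 kcal/mol makes -31.9 kcal/mol, against -30.0 kcal/mol at ωB97M-V/def2-TZVP, a gap of 1.9 kcal/mol, inside the margin; without the median shift the gap is the same, 1.9 kcal/mol.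

How often such an estimate holds was counted on some computed cases of the class; for further cases it may hold less often.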